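Exam question: which bonds have to be made and which broken, between which labelled atoms, in the step `C[C@:2]1(c2ccccc2F)[CH2:8][C:6](=O)[O:1]1>>C[C:2](c1ccccc1F)=[CH2:8].O=[C:6]=[O:1]`, and what is each molecule on its two sides?

The step drawn here, read from left to right, is a loss of carbon dioxide from a beta-lactone ([2+2] cycloreversion to an alkene).

Two bonds have to break: C8-C6 and C2-O1. Made on the product side are two double bonds: C8-C2 rises to a double bond, and O1-C6 rises to a double bond. Each of these two pairs of atoms is joined by a single bond in the reactant, and the product side joins no pair of atoms that stands unjoined on the reactant side.

The left side is one molecule, with a four-membered ring made up of O1, C2, C8 and C6. C6 is the carbonyl carbon of that ring, and its carbonyl oxygen stands outside the ring. C8 is a methylene carbon with two hydrogens. C2 is a stereocentre and carries a methyl group and a fluorophenyl group, whose fluorine is ortho to the point of attachment. The right side is two molecules. One is the alkene, which holds C2 and C8, with C2 no longer a stereocentre and C8 a methylene end. The other is carbon dioxide, in which C6 carries O1 and the former carbonyl oxygen.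

In this class one molecule becomes two; the level is B3LYP-D3(BJ)/def2-SVP in the gas phase, for geometries and harmonic frequencies too; each reaction energy is the difference between the separate, relaxed molecules of the two sides: what the product side has, less what the reactant side has. This step's reaction energy is -6.7 kcal/mol in electronic energy and -9.4 kcal/mol with zero-point energy: a correction of -2.7 kcal/mol. Every vibration keeps some energy even at absolute zero, its zero-point energy; where one molecule splits, some of its vibrations turn into translation and rotation of the two parts, which takes from the product side's zero-point energy. Whatever the class, over 8,144 computed steps in which one molecule becomes two, the largest with 24 non-hydrogen atoms, the corrections have their median at -3.8 kcal/mol; -5.0 kcal/mol to -2.4 kcal/mol holds four in five; for any such step of a class not counted here: take 3.8 kcal/mol off its electronic reaction energy; margin 1.4 kcal/mol. Narrowed to this class (172 counted steps) the median correction is -2.6 kcal/mol and four in five fall between -3.2 kcal/mol and -2.3 kcal/mol; the step told here stands inside that range. Knowing the class sharpens the estimate: take 2.6 kcal/mol off the electronic reaction energy of a further step to reach the one with zero-point energy, margin 0.6 kcal/mol (how far that range reaches from its median); a margin here is on the correction alone, not on the reaction energy's own accuracy. On this step, by the count of molecules alone, -6.7 kcal/mol less 3.8 kcal/mol gives -10.5 kcal/mol, 1.1 kcal/mol from the computed -9.4 kcal/mol: inside the count's margin of 1.4 kcal/mol. By the class's rule the estimate is -6.7 kcal/mol less 2.6 kcal/mol, or -9.3 kcal/mol: a gap of 0.1 kcal/mol to the computed -9.4 kcal/mol, inside that rule's margin of 0.6 kcal/mol; of the two the class's rule lands nearer.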